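The forecaster could see the two drawn structures, the list of bonds that change and the method to be used; it could see no geometry of the saddle point and no energy. The reactant is `CC(C[CH2:2][OH:1])[CH:8]=[O:5]`, an open chain with a hydroxyl group on C2 and an aldehyde group at C8. The product is `CC1C[CH2:2][O:5][CH:8]1[OH:1]`, a five-membered ring. Between the two drawings C8-O1 forms, C2-O5 forms and C2-O1 breaks, and C8-O5 drops to a single bond. The hydroxyl oxygen O1 is bonded to C2 in the reactant and to C8 in the product, while the aldehyde oxygen O5 becomes the ring oxygen. The four reacting atoms C2, O1, C8 and O5 make a four-membered ring at the saddle point.

From the structures the forecaster reasoned that an exchange of bonds at a saturated carbon should be costly. It reasoned that the hydroxyl group would be a poor leaving group and that the aldehyde oxygen would be a weak nucleophile. The forecaster argued that the four-membered arrangement would prevent a collinear approach at the primary carbon. It thought that the methyl group would give little help, and it thought that closing the five-membered ring would cost little. The forecaster concluded that the cost would come from the four-centre arrangement and from breaking a strong carbon-oxygen single bond with nothing in the gas phase to spread the charge. The barrier was therefore expected to be high.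

On the geometry, the forecaster pictured the breaking bond from O1 and the forming bond to O1 as roughly equally advanced. It expected the breaking one to be the slightly longer of the two, because the leaving oxygen would have to make room for the incoming oxygen at the same carbon. The forecaster reasoned that making and breaking would balance and that the product would be only slightly stabilised. A transition state near the middle was what it expected.

The saddle point and the energies are the RGD1 data set's: electronic energies at B3LYP-D3/TZVP in the gas phase, each side as the set optimised it. The set assigned the saddle point to this reaction with a trained classifier and reports no path followed from it at a DFT level. Bond orders (Wiberg, IAO basis) and IAO charges are ours, at B3LYP-D3(BJ)/def2-SVP on the set's geometries.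

The calculated saddle point has lengths of 1.50 Å for C8-O1 and 2.45 Å for C2-O5 and 2.24 Å for C2-O1 at the transition state. The bond orders give the same bonds in another unit: C8-O1 stands at 81% of its change in bond order, and C2-O1 stands at 70% of its change in bond order. For the ring-closing bond, C2-O5 stands at 35% of its change in bond order. On the two forming bonds: at the transition state, C8-O1 is further along than C2-O5. The former carbonyl bond shows a C8-O5 bond order of 1.26 at the transition state. As an overall figure, on average the three forming and breaking bonds stand at 62% of their change in bond order.

Now the energies. The calculation gives a 64.8 kcal/mol barrier above the reactant. The two sides of the reaction differ by a -3.9 kcal/mol reaction energy. For the way back the calculation gives a reverse barrier of 68.7 kcal/mol above the product.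

The verdicts come item by item. On the bond from O1 to the aldehyde carbon: the blind forecast of 1.95 Å for C8-O1 at the transition state is 0.45 Å longer than the calculated value. On the bond from O1 to the primary carbon: the forecast of 2.05 Å for C2-O1 is 0.19 Å shorter than the calculated value. On the position of the saddle point: the blind forecast that the transition state would be central does not hold: the transition state is late. On the height of the climb: the blind forecast of 58.0 kcal/mol for the barrier lies 6.8 kcal/mol under the calculated value.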